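`CC(C)=[C:5]=[O:1].C1[CH2:4][CH:3]1[OH:6]`

Two methyl groups sit on the carbon next to C5, and a hydroxyl group sits on C3, in the reaction `CC(C)=[C:5]=[O:1].C1[CH2:4][CH:3]1[OH:6]>>CC(C)=[C:5]([OH:1])[CH2:4]C[CH:3]=[O:6]`. The bonds that change in this step: a carbon-carbon bond forms, a hydrogen-oxygen bond forms, a carbon-carbon bond breaks, a hydrogen-oxygen bond breaks, a carbon-oxygen single bond becomes a double bond and a carbon-oxygen double bond becomes a single bond; the members of its class, steps that start from two molecules, drawn from a public data set and recomputed here, share this pattern. The class takes in which changing bonds share an atom and leaves out all else in a structure; in size the members go up to 10 non-hydrogen atoms.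

What are the two molecules? The first, `CC(C)=[C:5]=[O:1]`, is dimethylketene: C5 carries a double bond to O1 and a double bond to the carbon with the two methyl groups. The second, `[OH:6][CH:3]1C[CH2:4]1`, is cyclopropanol, a three-membered carbon ring in which C3 carries one hydrogen and the hydroxyl group, O6 with H6, while C4 is a methylene carbon of the ring.

Which bonds change between which atoms? On the carbon side, C3-C4 breaks and C4-C5 forms. On the oxygen side, O6-H6 breaks and O1-H6 forms, in the same step. C3-O6 rises to a double bond and C5-O1 drops to a single bond. The reacting atoms form a ring of six atoms at the saddle point.

What is new in the product, `CC(C)=[C:5]([OH:1])[CH2:4]C[CH:3]=[O:6]`? The three-membered ring has opened to a chain, which ends in an aldehyde group at C3 and bears an enol hydroxyl group at C5, with C4 as the neighbour of C5.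

The geometries come from B3LYP-D3(BJ)/def2-SVP; the barriers, electronic energies in the gas phase, count from the separated molecules. This step's barrier reads 29.2 kcal/mol at M06-2X/def2-TZVP and 29.1 kcal/mol at ωB97M-V/def2-TZVP, a move by -0.1 kcal/mol. For that change the class's median is +1.4 kcal/mol over 119 steps computed alike; eight of ten lie between -0.2 kcal/mol and +2.2 kcal/mol; this step lies inside that span. Here the allowance outweighs the class's median move, +1.4 kcal/mol; for a next step of this class computed alike, add the class's median to its barrier at M06-2X/def2-TZVP and allow 1.6 kcal/mol either way for the barrier at ωB97M-V/def2-TZVP: the sum lay that near in eight of ten or more of the steps counted. Left as it stands, this step's 29.2 kcal/mol at M06-2X/def2-TZVP lies 0.1 kcal/mol from its barrier at ωB97M-V/def2-TZVP; once the median is added the distance is 1.5 kcal/mol (the sum: 30.6 kcal/mol): within the allowance; here the barrier at M06-2X/def2-TZVP taken as it is lies nearer than the sum. This step belongs to the 119 steps counted.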